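Question: for the step `CCC[S:6][O:2][CH2:7][C:1]#[C:5]C(=O)OC>>CCC[S@@:6](=[O:2])[C:5](C(=O)OC)=[C:1]=[CH2:7]`, which bonds change, and what barrier does the calculation give?

The step drawn here, read from left to right, is a [2,3]-sigmatropic rearrangement of a propargylic sulfenate to an allenyl sulfoxide.

C5-S6 has to be made and C7-O2 has to be broken. These are the two bonds that appear or vanish as drawn, and three others change their order. The reactant is an open chain with no ring in it. Read from the left, a propyl group stands on S6, and S6 is joined by a single bond to O2. O2 is joined by a single bond to the methylene carbon C7, which carries two hydrogens. C7 is joined by a single bond to the alkyne carbon C1, and C1 is joined by a triple bond to C5. C5 carries the methyl ester group. S6 and C5 are the two ends of a chain of five atoms: S6, O2, C7, C1 and C5. At the saddle point these reacting atoms form a ring of five atoms.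

In the product, C5-S6 is the new bond and C7-O2 is lost. O2-S6 rises to a double bond, which leaves O2 bonded to S6 alone. C1-C7 rises to a double bond, and C5-C1 drops to a double bond. C1 now bears two double bonds, C7 is a methylene end, and C5 bears the ester group and S6. S6 bears the propyl group, O2 and C5, and is drawn with a defined configuration. The product is an open chain as well.

Barriers from the reactant at its lowest located minimum, in electronic energy, in the gas phase, on geometries optimised at B3LYP-D3(BJ)/def2-SVP.

At M06-2X/def2-TZVP this step's barrier is 16.4 kcal/mol, at ωB97M-V/def2-TZVP 13.1 kcal/mol: a move by -3.3 kcal/mol.

Eight of ten of the 66 steps of its class computed alike show a move between -2.5 kcal/mol and -1.5 kcal/mol, with a median of -1.8 kcal/mol: this step lies under the lower end of that span.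

Add the class's median to a barrier at M06-2X/def2-TZVP: in eight of ten or more of these steps the sum lay within 0.7 kcal/mol of the barrier at ωB97M-V/def2-TZVP; on a next step of the class allow for as much.

This step's own sum, 14.6 kcal/mol, misses its barrier at ωB97M-V/def2-TZVP by 1.5 kcal/mol: more than the allowance; taken as it is, the barrier at M06-2X/def2-TZVP misses that at ωB97M-V/def2-TZVP by 3.3 kcal/mol; this step is one of the 66 steps counted.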